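What can I read off this step from its structures alone, atom by atom?

Begin with the groups on the atoms that react in `Br[C:9]#[N+:2][O-:1].CCS(=O)(=O)[C:5]#[N:3]>>CCS(=O)(=O)[c:5]1[o:1][n:2][c:9](Br)[n:3]1`: a bromine atom stands on C9, and an ethylsulfonyl group stands on C5. The step drawn here, read from left to right, is a 1,3-dipolar cycloaddition of a nitrile oxide to a nitrile.

On the left stand two molecules. In the nitrile oxide, C9 is triple-bonded to N2, and N2 is bonded to O1, with a formal positive charge on N2 and a formal negative charge on O1. The nitrile has C5 triple-bonded to N3. Neither C9 nor C5 carries a hydrogen.

On the right stands one molecule, an oxadiazole: a five-membered ring running O1, N2, C9, N3, C5 and back to O1. Two bonds are new on this side, C9-N3 and O1-C5, and each joins one reactant to the other. No drawn bond is gone outright. C9-N2 and N3-C5 are triple bonds on the left and ring bonds on the right. The formal charges on N2 and O1 are absent from the product as drawn.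

Each reaction energy is taken between the separate, relaxed molecules of the two sides; only the level of the energy changes: the geometries are those of B3LYP-D3(BJ)/def2-SVP; all energies are electronic energies in the gas phase. At B3LYP-D3(BJ)/def2-SVP this step's reaction energy is -62.2 kcal/mol; at ωB97M-V/def2-TZVP it is -66.7 kcal/mol: a shift of -4.5 kcal/mol. Over 66 counted steps of this class, the shift has its median at -4.7 kcal/mol; -5.3 kcal/mol to -3.6 kcal/mol holds eight of ten; among those counted, this step lies inside that span. Given a further step of the class, take 4.7 kcal/mol off the value at B3LYP-D3(BJ)/def2-SVP, and the result estimates its reaction energy at ωB97M-V/def2-TZVP, allowing 1.1 kcal/mol (how far the span above reaches from its median); it is the shift's spread that the margin measures: how near either level comes to the true value is another matter. For this step the rule yields -62.2 kcal/mol less 4.7 kcal/mol, that is -66.9 kcal/mol; the calculation at ωB97M-V/def2-TZVP has -66.7 kcal/mol; the difference, 0.2 kcal/mol, is inside the margin.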